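Question: how high is the barrier of the step below, and what does its transition state look like?

The forecaster could see the structures, the bonds that change, the level and the medium, and it could see no number of the calculation. The step as drawn is `C[BH-:5](C)[N+:1](c1ccc(Cl)cc1)=[CH2:9]>>C[B:5](C)[N:1](c1ccc(Cl)cc1)[CH3:9]`. As drawn, from left to right, this step is a hydride shift from boron to carbon in the Lewis adduct of a borane and an imine. The step starts from the Lewis adduct of the borane and the imine, and the B-N bond stays; this calculation treats that adduct alone, in the gas phase.

On the left, B5 carries two methyl groups and H5 and is bonded to N1, with a formal negative charge on B5. N1 carries the chlorophenyl group and a double bond to C9, with a formal positive charge. On the right, both formal charges are gone: H5-C9 forms, B5-H5 breaks, and C9-N1 drops to a single bond.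

From these structures the forecaster reasoned that the two methyl groups on B5 would make the borate a good hydride donor. It reasoned that the chlorophenyl group on N1 would make C9 more electrophilic. Both ends of the transfer should then be activated. The forecaster reasoned that the main cost should be the bending of B5-H5 toward C9. The forecaster inferred its barrier from that balance of activation and bending. As the hydride leaves, nitrogen should recover its lone pair and donate it into the empty boron orbital, and that should make the step strongly exothermic. The forecaster argued that such a step should have an early transition state. It expected B5-H5 to stay close to its normal borate length and H5-C9 to remain long, with H5 closer to B5 than to C9.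

Now the calculation. Energies are given in electronic energy at B3LYP-D3(BJ)/def2-TZVP//B3LYP-D3(BJ)/def2-SVP in the gas phase, unless something else is named, and a barrier is counted from the minimum at the reactant end of the path. The whole step comes to a reaction energy of -37.7 kcal/mol in electronic energy between the minima at the two ends of the path at B3LYP-D3(BJ)/def2-TZVP//B3LYP-D3(BJ)/def2-SVP in the gas phase. For the climb itself, keeping the structures of the saddle point and of the minima on both sides as B3LYP-D3(BJ)/def2-SVP gave them, the barrier in electronic energy above the minimum at the reactant end of the path in the gas phase is 23.4 kcal/mol at B3LYP-D3(BJ)/def2-SVP, 22.1 kcal/mol at PBE0-D3(BJ)/def2-SVP, 24.5 kcal/mol at ωB97X-D/6-311+G(d,p), 24.5 kcal/mol at ωB97X-D/def2-TZVP and 24.0 kcal/mol at B3LYP-D3(BJ)/def2-TZVP. The blind forecast of 12.0 kcal/mol for the barrier in electronic energy above the minimum at the reactant end of the path at B3LYP-D3(BJ)/def2-TZVP//B3LYP-D3(BJ)/def2-SVP in the gas phase lies 12.0 kcal/mol under the calculated value.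

Take the breaking bond: the path opens with B5-H5 at 1.23 Å at the reactant end of the path, and next comes B5-H5 at 1.26 Å at the transition state. The forecast of 1.38 Å for B5-H5 is 0.12 Å longer than the calculated value. On the carbon side, the path ends with H5-C9 at 1.10 Å at the product end of the path, and the saddle of the climb has H5-C9 at 1.94 Å at the transition state. The forecast of 1.50 Å for H5-C9 is 0.44 Å shorter than the calculated value.

How far have the bonds come at that point? The charges are IAO charges and the bond orders are of Wiberg's kind, in the IAO basis, at B3LYP-D3(BJ)/def2-SVP. The two bonds that form and break carry a bond order of 0.10 for H5-C9 at the transition state and a bond order of 0.78 for B5-H5. Beside them stand a bond order of 1.53 for C9-N1 and a bond order of 0.49 for B5-N1.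

The charges come in pairs, each atom at both points. At the boron end the calculation pairs B5 with a charge of -0.01 e at the reactant end of the path with B5 with a charge of 0.10 e at the transition state. The migrating atom has H5 with a charge of -0.06 e at the reactant end of the path, and then H5 with a charge of 0.00 e at the transition state. The receiving carbon has C9 with a charge of -0.06 e at the reactant end of the path, and then C9 with a charge of -0.01 e at the transition state.

That leaves the look of the transition state. Along the path the bonds change in one stage. H5-C9 stands at 10% of its change in bond order at the transition state, and B5-H5 stands at 17% of its change in bond order. On average the two forming and breaking bonds stand at 14% of their change in bond order. The blind forecast that the transition state would be early holds: the saddle point is early.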